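`C/[C:3](N)=[NH+:4]/[C-:1](C)C.O[CH3:8]`

C1-C8, C3-H8, C8-H8: which of these are made and which are broken in `C/[C:3](N)=[NH+:4]/[C-:1](C)C.O[CH3:8]>>C[CH:3](N)[NH:4][C:1](C)(C)[CH2:8]O`? A carbon-carbon bond forms, a carbon-hydrogen bond forms, a carbon-hydrogen bond breaks and a carbon-nitrogen double bond becomes a single bond: this step and the other members of its class, steps that start from two molecules, taken from a public data set and computed anew, share this pattern of bonds. The sorting looks at the changing bonds and at which of them share an atom, at nothing beyond in the molecules; the members hold up to 10 non-hydrogen atoms.

What are the two molecules? One, `C/[C:3](N)=[NH+:4]/[C-:1](C)C`, has the chain C3, N4, C1 at its centre. C3 bears a methyl group and an amino group and is double-bonded to N4. N4 bears one hydrogen and the formal positive charge. C1 bears two methyl groups and the formal negative charge. The other, `O[CH3:8]`, is methanol: C8 bears the hydroxyl group and three hydrogens, and H8 is one of these.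

Which bonds change, and between which atoms? Two bonds form and one breaks. C1-C8 forms and joins the carbon of methanol to the carbon with the formal negative charge. C8-H8 breaks, and C3-H8 forms. C3-N4 drops to a single bond.

What shape do the reacting atoms take at the saddle point? They form a ring of five atoms: C1, N4, C3, H8 and C8.

What is new in the product, `C[CH:3](N)[NH:4][C:1](C)(C)[CH2:8]O`? C1 now bears C8 and carries no formal charge. C3 now bears the former H8, and C8 is a methylene carbon with its hydroxyl group. N4 is a neutral amine nitrogen with one hydrogen.

Both barriers count from the separated molecules, at B3LYP-D3(BJ)/def2-SVP, with geometries and harmonic frequencies of that level, as ideal gases at 298.15 K and 1 atm each; in this class two molecules meet at the saddle point. Zero-point energy, thermal enthalpy and entropy all change on the way up; the first two changes, and minus the temperature times the third, make the electronic barrier a free energy of activation. The electronic barrier of this step, 24.2 kcal/mol, becomes 35.8 kcal/mol in free energy: the correction amounts to +11.6 kcal/mol. Two molecules become one unit at the saddle point, so free motion turns into vibration: the entropy term alone comes to +12.5 kcal/mol. Among 64 steps of this class the correction runs from +8.0 kcal/mol to +11.4 kcal/mol in four cases of five, with +9.7 kcal/mol as its median; the step told here lies over that range. The rule to carry over: electronic barrier plus 9.7 kcal/mol gives the barrier in free energy, within 1.7 kcal/mol for at least four in five counted steps. Here: 24.2 kcal/mol plus 9.7 kcal/mol makes 33.9 kcal/mol, against 35.8 kcal/mol computed: 1.9 kcal/mol apart, outside the margin.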